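The bonds to be made and broken stand in the labelled reaction `CC[CH2:6][C:4]1([N+:5](=[O:2])[O-:7])CCCCC1>>CC[CH:6]=[C:4]1CCCCC1.[N:5](=[O:2])[OH:7]`. H6-O7 forms, while H6-C6 and C4-N5 break. The reactant has a six-membered carbon ring. Its carbon C4 bears the nitro group, with N5 joined to O2 and O7, and also a propyl chain attached through C6, the carbon that carries H6. C6-C4 rises to a double bond. The products are `CC[CH:6]=[C:4]1CCCCC1` and `[O:2]=[N:5][OH:7]`, the latter holding O7 and H6. As drawn, from left to right, this step is a five-centre loss of nitrous acid from a nitroalkane.

The saddle point and the minima on both sides were optimised at B3LYP-D3(BJ)/def2-SVP, and each further level in this paragraph is a single point on those structures. How high does the saddle point lie above the reactant, what separates the two sides in energy, and how far do these numbers differ from level to level? Here the level is B3LYP-D3(BJ)/def2-SVP in the gas phase, energies are told in electronic energy and a barrier is measured from the reactant at its lowest located minimum, save where something else is named. For this step the calculation finds a 43.3 kcal/mol barrier at B3LYP-D3(BJ)/def2-SVP in the gas phase, in electronic energy, above the reactant at its lowest located minimum. The two sides are set apart by a reaction energy of 27.3 kcal/mol at B3LYP-D3(BJ)/def2-SVP in the gas phase, in electronic energy, between the separate, relaxed molecules of the two sides.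

The first single point is B3LYP/def2-SVP, which keeps the basis set of the optimisation. It yields a 41.7 kcal/mol barrier at B3LYP/def2-SVP//B3LYP-D3(BJ)/def2-SVP in the gas phase, in electronic energy, above the reactant at its lowest located minimum. The same single point yields a reaction energy of 20.0 kcal/mol at B3LYP/def2-SVP//B3LYP-D3(BJ)/def2-SVP in the gas phase, in electronic energy, between the separate, relaxed molecules of the two sides. Going from B3LYP-D3(BJ)/def2-SVP to B3LYP/def2-SVP//B3LYP-D3(BJ)/def2-SVP, in electronic energy in the gas phase, lowers the barrier, counted from the reactant at its lowest located minimum, by 1.6 kcal/mol.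

The next level, B3LYP-D3(BJ)/6-31G(d), keeps the functional of the optimisation and changes the basis set. Here the step has a 44.3 kcal/mol barrier at B3LYP-D3(BJ)/6-31G(d)//B3LYP-D3(BJ)/def2-SVP in the gas phase, in electronic energy, above the reactant at its lowest located minimum. For the two sides there is a reaction energy of 26.6 kcal/mol at B3LYP-D3(BJ)/6-31G(d)//B3LYP-D3(BJ)/def2-SVP in the gas phase, in electronic energy, between the separate, relaxed molecules of the two sides. Going from B3LYP-D3(BJ)/def2-SVP to B3LYP-D3(BJ)/6-31G(d)//B3LYP-D3(BJ)/def2-SVP, in electronic energy in the gas phase, moves the barrier, counted from the reactant at its lowest located minimum, by 1.0 kcal/mol: the two values count as about the same.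

A change of functional leads to ωB97X-D/def2-SVP, on the basis set of the optimisation. This single point returns a 48.5 kcal/mol barrier at ωB97X-D/def2-SVP//B3LYP-D3(BJ)/def2-SVP in the gas phase, in electronic energy, above the reactant at its lowest located minimum. Its counterpart for the two sides is a reaction energy of 30.1 kcal/mol at ωB97X-D/def2-SVP//B3LYP-D3(BJ)/def2-SVP in the gas phase, in electronic energy, between the separate, relaxed molecules of the two sides. Going from B3LYP-D3(BJ)/def2-SVP to ωB97X-D/def2-SVP//B3LYP-D3(BJ)/def2-SVP, in electronic energy in the gas phase, raises the barrier, counted from the reactant at its lowest located minimum, by 5.2 kcal/mol.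

The next single point keeps that functional and takes a different basis set. The step now has a 45.4 kcal/mol barrier at ωB97X-D/6-311+G(d,p)//B3LYP-D3(BJ)/def2-SVP in the gas phase, in electronic energy, above the reactant at its lowest located minimum. The two sides come with a reaction energy of 25.2 kcal/mol at ωB97X-D/6-311+G(d,p)//B3LYP-D3(BJ)/def2-SVP in the gas phase, in electronic energy, between the separate, relaxed molecules of the two sides. Going from B3LYP-D3(BJ)/def2-SVP to ωB97X-D/6-311+G(d,p)//B3LYP-D3(BJ)/def2-SVP, in electronic energy in the gas phase, raises the barrier, counted from the reactant at its lowest located minimum, by 2.1 kcal/mol.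

The last single point brings in a further functional and a further basis set. It yields a 45.4 kcal/mol barrier at ωB97M-V/def2-TZVP//B3LYP-D3(BJ)/def2-SVP in the gas phase, in electronic energy, above the reactant at its lowest located minimum. For the two sides it yields a reaction energy of 22.0 kcal/mol at ωB97M-V/def2-TZVP//B3LYP-D3(BJ)/def2-SVP in the gas phase, in electronic energy, between the separate, relaxed molecules of the two sides. Going from B3LYP-D3(BJ)/def2-SVP to ωB97M-V/def2-TZVP//B3LYP-D3(BJ)/def2-SVP, in electronic energy in the gas phase, raises the barrier, counted from the reactant at its lowest located minimum, by 2.1 kcal/mol.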